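Which groups sit at the reacting atoms? The step as drawn is `COC(=O)[C:1](=[CH2:4])[CH2:7][N+:2](C)(C)[O-:9]>>COC(=O)[C:1]([CH2:4][O:9][N:2](C)C)=[CH2:7]`.

The step drawn here, read from left to right, is a [2,3]-Meisenheimer rearrangement of an allylic amine oxide.

In the reactant, C1 carries a methyl ester group and is doubly bonded to C4, a methylene end. C7 is a methylene group between C1 and N2. N2 carries two methyl groups and O9, with a formal positive charge on N2 and a formal negative charge on O9.

Which atoms take part? The reacting atoms run as a chain, O9, N2, C7, C1, C4, and the new bond joins the two ends of that chain.

Which bonds change? C4-O9 forms and C7-N2 breaks. C1-C7 rises to a double bond, and C4-C1 drops to a single bond.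

What does the product look like? In `COC(=O)[C:1]([CH2:4][O:9][N:2](C)C)=[CH2:7]`, O9 links C4 to N2, neither atom carries a formal charge, and C7 is now the methylene end on C1.

The level is B3LYP-D3(BJ)/def2-SVP throughout, and the kind of energy is electronic; a barrier is counted from the reactant at its lowest located minimum; the geometries are those optimised in the gas phase, and a solvent model enters by single-point energies on them. In the gas phase this step's barrier is 9.6 kcal/mol; in a conductor-like polarizable continuum model of toluene it is 11.2 kcal/mol: a change of +1.6 kcal/mol. Among the steps counted for the class, 91 in all, the shifts centre on a median of +2.4 kcal/mol, with eight of ten inside +1.1 kcal/mol to +3.1 kcal/mol; this step is not one of the counted; it lies within that span. When a further step of the class is taken up, the estimate of the barrier in the conductor-like model of toluene is the value in the gas phase plus 2.4 kcal/mol, in most cases within 1.3 kcal/mol, the span's greatest distance from the median; no error of a continuum model is in that margin, only the spread of the shift; at 1.3 kcal/mol the margin is over half of the median's 2.4 kcal/mol: the rule says which way the barrier shifts rather than how far. This step's barrier by the rule is 9.6 kcal/mol plus 2.4 kcal/mol, which is 12.0 kcal/mol; the barrier computed in the conductor-like model of toluene is 11.2 kcal/mol, so that 0.8 kcal/mol lies between the two, inside the margin; without the 2.4 kcal/mol of the rule the gap is 1.6 kcal/mol.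

How often such an estimate holds was counted on some computed cases of the class; for further cases it may hold less often.

B3LYP-D3(BJ)/def2-SVP puts this step's gas-phase barrier too low: on the same geometries ωB97M-V/def2-TZVP gives 16.7 kcal/mol.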